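`FC(F)(F)[C:6]#[N+:9][S-:3].COC[C:4](c1ncco1)=[O:8]`

We change one thing between two reactions: the group on C6, trifluoromethyl in one member and hydrogen in the other. Let us put the trifluoromethyl reaction on the board, `FC(F)(F)[C:6]#[N+:9][S-:3].COC[C:4](c1ncco1)=[O:8]>>COC[C@:4]1(c2ncco2)[S:3][N:9]=[C:6](C(F)(F)F)[O:8]1`, and beside it the hydrogen reaction, `[CH:6]#[N+:9][S-:3].COC[C:4](c1ncco1)=[O:8]>>COC[C@:4]1(c2ncco2)[S:3][N:9]=[CH:6][O:8]1`. Reading the drawings from left to right, we have a three-atom chain with C6 triply bonded to N9, a positive charge on N9 and a negative charge on S3. Its partner is a ketone whose carbon C4 carries a methoxymethyl group and an oxazole ring. Two bonds form, C6-O8 and S3-C4. C6-N9 goes from triple to double as drawn, and O8-C4 drops to a single bond. The product as drawn holds a new five-membered ring of sulfur, nitrogen, carbon, oxygen and carbon. The varied group, then, sits directly on a reacting atom: C6 is one end of the new bond to O8.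

What does a group on that carbon do to the barrier? What happens at C6-O8, the bond at the carbon that carries it? What happens at S3-C4, the new bond at the other end of the chain? And how does the step end in each case?

We need a convention on the board before any energy: unless something else is named, an energy here is an electronic energy at ωB97M-V/def2-TZVP on geometries from B3LYP-D3(BJ)/def2-SVP in the gas phase, and a barrier is counted from the separated molecules. In the calculation, from the hydrogen member to the trifluoromethyl member the barrier in electronic energy above the separated molecules at ωB97M-V/def2-TZVP//B3LYP-D3(BJ)/def2-SVP in the gas phase goes down by 1.9 kcal/mol, from 6.5 kcal/mol to 4.6 kcal/mol.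

Now we look at the two transition states, starting from C6-O8 and taking S3-C4 beside it. The optimised saddle point of one member has 1.96 Å for C6-O8 and 2.69 Å for S3-C4 at the transition state of the trifluoromethyl member, and that of the other has 1.98 Å for C6-O8 and 2.62 Å for S3-C4 at the transition state of the hydrogen member. To talk about how far the bonds have come, we fix one definition: bond orders are Wiberg bond orders in the IAO basis, at B3LYP-D3(BJ)/def2-SVP. Setting the two structures side by side, the two members are about the same in the C6-O8 distance, the mean share of their change in bond order that the two forming bonds have made and the synchronicity, all at the transition state. The transition state is early in both members.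

We stay with the sulfur end for a moment. S3-C4 at the transition state of the hydrogen member, 2.62 Å, is shorter than that bond at the transition state of the trifluoromethyl member, 2.69 Å.

Then we go to where the step ends, the closed ring of the drawing. The reaction energy in electronic energy between the separate, relaxed molecules of the two sides at ωB97M-V/def2-TZVP//B3LYP-D3(BJ)/def2-SVP in the gas phase for the trifluoromethyl member, -46.4 kcal/mol, is lower than that for the hydrogen member, -40.3 kcal/mol.

Turning to the barriers once more, the barrier in electronic energy above the separated molecules at B3LYP-D3(BJ)/def2-SVP in the gas phase for the hydrogen member, 2.9 kcal/mol, is higher than that for the trifluoromethyl member, 1.1 kcal/mol.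

And the S3-C4 distance at the transition state: does it go along with the barrier in this pair?

In this pair the lower barrier in electronic energy above the separated molecules at ωB97M-V/def2-TZVP//B3LYP-D3(BJ)/def2-SVP in the gas phase goes with the longer S3-C4 distance at the transition state.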